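Student: If a paper quotes a barrier for this ethyl shift from nitrogen to oxygen, how far does that number depend on the level it was obtained at?

Tutor: Let us begin with the structures as drawn. The reactant is `C=C(N)[N+:6](N)([O-:4])[CH2:5]C`. N6 carries a formal positive charge and has four neighbours: the oxide oxygen O4 with its formal negative charge, an amino group, the methylene carbon C5 of an ethyl group, and the inner carbon of a vinyl unit that itself bears an amino group. C5 holds a methyl group and two hydrogens. O4 is bonded to N6 alone. The product is `C=C(N)[N:6](N)[O:4][CH2:5]C`: here N6 and O4 are both neutral, and the ethyl group sits on oxygen. Reading one drawing against the other, C5-N6 breaks and C5-O4 forms, while the bond between N6 and O4 is drawn single on both sides. Both changes belong to the same step, and C5 is the atom that changes its partner.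

The saddle point and the minima on both sides of it were optimised at B3LYP-D3(BJ)/def2-SVP in the gas phase; the two other levels are single points on those structures. That leaves the open questions. What happens to the barrier when the dispersion term is left out of the energy? What happens when the energy is taken at the second of the other levels? And how high is the barrier in each case?

Before any energy, the convention: energies are given in electronic energy at B3LYP-D3(BJ)/def2-SVP in the gas phase, unless something else is named, and a barrier is counted from the minimum at the reactant end of the path.

Now the shifts, starting with the level whose name is closest to the geometry's own. For this saddle point, going from B3LYP-D3(BJ)/def2-SVP to B3LYP/def2-SVP//B3LYP-D3(BJ)/def2-SVP, in electronic energy in the gas phase, moves the barrier, counted from the minimum at the reactant end of the path, by 0.8 kcal/mol, which counts as about the same. Turning to the remaining level, going from B3LYP-D3(BJ)/def2-SVP to ωB97M-V/def2-TZVP//B3LYP-D3(BJ)/def2-SVP, in electronic energy in the gas phase, raises the barrier, counted from the minimum at the reactant end of the path, by 2.3 kcal/mol.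

With the shifts in hand, we can set the barriers themselves beside each other, in the same order of levels: keeping the structures of the saddle point and of the minima on both sides as B3LYP-D3(BJ)/def2-SVP gave them, the barrier in electronic energy above the minimum at the reactant end of the path in the gas phase is 57.0 kcal/mol at B3LYP-D3(BJ)/def2-SVP, 56.2 kcal/mol at B3LYP/def2-SVP and 59.3 kcal/mol at ωB97M-V/def2-TZVP.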